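`O=c1o[cH:4][cH:3][cH:7][cH:1]1.N#CC[CH:8]=[CH2:2]`

Two bonds to make in this step, C1-C8 and C4-C2: `O=c1o[cH:4][cH:3][cH:7][cH:1]1.N#CC[CH:8]=[CH2:2]>>N#CC[C@H:8]1[C@@H:1]2C(=O)O[C@@H:4]([CH:3]=[CH:7]2)[CH2:2]1`. No bond is drawn as breaking outright. C8-C2 drops to a single bond. C1-C7 drops to a single bond. C3-C4 drops to a single bond. C7-C3 rises to a double bond. Reading the labels again, for later me: C1 is the ring carbon next to the carbonyl carbon, and C4 is the ring carbon on the ring oxygen. C8 carries the cyanomethyl arm, and C2 is the bare methylene end of the alkene. In the product, C1 and C4 are the bridgeheads, with three links between them: the ester unit, the C3 and C7 pair, and the C8 and C2 pair.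

The step drawn here, read from left to right, is a Diels-Alder reaction of a 2-pyrone with an alkene.

Questions to keep straight: how high is the climb to the saddle point, what happens to that figure when the kind of energy changes, and what happens when the level or the medium changes?

Fix the convention now: unless the sentence names something else, read every energy as electronic energy at ωB97M-V/def2-TZVP on geometries from B3LYP-D3(BJ)/def2-SVP in the gas phase and every barrier as measured from the separated molecules. On that footing, the calculation gives a barrier of 20.2 kcal/mol in electronic energy above the separated molecules at ωB97M-V/def2-TZVP//B3LYP-D3(BJ)/def2-SVP in the gas phase.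

Now walk through the kinds of energy, starting from that bare electronic figure. Zero-point energy is the vibrational energy that a molecule keeps even in its lowest vibrational state. With that term in place, the step carries a barrier of 21.9 kcal/mol in electronic energy with zero-point energy above the separated molecules at ωB97M-V/def2-TZVP//B3LYP-D3(BJ)/def2-SVP in the gas phase. Next comes a barrier of 21.1 kcal/mol in enthalpy above the separated molecules at ωB97M-V/def2-TZVP//B3LYP-D3(BJ)/def2-SVP in the gas phase.

Free energy is the next stop, and two choices enter there: the treatment of the low modes and the standard state. The harmonic treatment gives a barrier of 35.3 kcal/mol in free energy (harmonic, 1 atm) above the separated molecules at ωB97M-V/def2-TZVP//B3LYP-D3(BJ)/def2-SVP in the gas phase. Switching the low modes gives a barrier of 35.8 kcal/mol in free energy (low modes after Grimme, 1 atm) above the separated molecules at ωB97M-V/def2-TZVP//B3LYP-D3(BJ)/def2-SVP in the gas phase. Changing the standard state, the harmonic route arrives at a barrier of 33.4 kcal/mol in free energy (harmonic, 1 M) above the separated molecules at ωB97M-V/def2-TZVP//B3LYP-D3(BJ)/def2-SVP in the gas phase. The Grimme route arrives at a barrier of 33.9 kcal/mol in free energy (low modes after Grimme, 1 M) above the separated molecules at ωB97M-V/def2-TZVP//B3LYP-D3(BJ)/def2-SVP in the gas phase.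

Now the geometries stay fixed and only the energy evaluation changes. Side by side, on the geometries optimised at B3LYP-D3(BJ)/def2-SVP, the saddle point's and those of the minima on both sides, the barrier in electronic energy above the separated molecules in the gas phase comes to 15.8 kcal/mol at B3LYP-D3(BJ)/def2-SVP, 13.0 kcal/mol at PBE0-D3(BJ)/def2-SVP, 15.8 kcal/mol at PBE0-D3(BJ)/def2-TZVP, 20.6 kcal/mol at ωB97X-D/6-311+G(d,p) and 20.2 kcal/mol at ωB97M-V/def2-TZVP. Each one can also be read as a shift: with B3LYP-D3(BJ)/def2-SVP as the reference, PBE0-D3(BJ)/def2-SVP//B3LYP-D3(BJ)/def2-SVP gives a barrier, counted from the separated molecules, that is 2.8 kcal/mol lower, in electronic energy in the gas phase. Then, from B3LYP-D3(BJ)/def2-SVP to PBE0-D3(BJ)/def2-TZVP//B3LYP-D3(BJ)/def2-SVP the barrier, counted from the separated molecules, moves by 0.0 kcal/mol: the two values count as about the same; both barriers are in electronic energy in the gas phase. And, with B3LYP-D3(BJ)/def2-SVP as the reference, ωB97X-D/6-311+G(d,p)//B3LYP-D3(BJ)/def2-SVP gives a barrier, counted from the separated molecules, that is 4.8 kcal/mol higher, in electronic energy in the gas phase.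

The continuum media go last. For acetonitrile, the barrier, counted from the separated molecules, moves by 0.8 kcal/mol on the way from the gas phase into a conductor-like polarizable continuum model of acetonitrile, at B3LYP-D3(BJ)/def2-SVP, in electronic energy: the two values count as about the same. Again for acetonitrile, the barrier, counted from the separated molecules, moves by 0.3 kcal/mol on the way from the gas phase into the SMD (solvation model based on density) continuum model of acetonitrile, at B3LYP-D3(BJ)/def2-SVP, in electronic energy: the two values count as about the same. For toluene, the barrier, counted from the separated molecules, moves by 0.4 kcal/mol on the way from the gas phase into a conductor-like polarizable continuum model of toluene, at B3LYP-D3(BJ)/def2-SVP, in electronic energy: the two values count as about the same. Again for toluene, the barrier, counted from the separated molecules, moves by 0.5 kcal/mol on the way from the gas phase into the SMD (solvation model based on density) continuum model of toluene, at B3LYP-D3(BJ)/def2-SVP, in electronic energy: the two values count as about the same.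

Where does the step lead? It shows a reaction energy that comes to -17.6 kcal/mol in electronic energy between the minima at the two ends of the path at B3LYP-D3(BJ)/def2-SVP in the gas phase. It also shows a reaction energy that comes to -23.4 kcal/mol in electronic energy between the minima at the two ends of the path at ωB97M-V/def2-TZVP//B3LYP-D3(BJ)/def2-SVP in the gas phase.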